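I read the structures as drawn: `Brc1ccc(/[CH:5]=[CH:3]/[O:6][CH2:4][C:1]#[CH:8])cc1>>Brc1ccc([C@H:5]([CH:8]=[C:1]=[CH2:4])[CH:3]=[O:6])cc1`. C5 carries the bromophenyl ring and is joined by a double bond to C3. C3 carries the ether oxygen O6. O6 carries the methylene carbon C4, and C4 sits next to the alkyne carbon C1 and its terminus C8. The bromine stands on the ring, away from all of these atoms.

The step drawn here, read from left to right, is a propargyl Claisen-type [3,3]-sigmatropic rearrangement to an allene.

Now the bonds. C5-C8 forms and O6-C4 breaks. C3-O6 rises to a double bond, and C5-C3 drops to a single bond. C4-C1 rises to a double bond, and C1-C8 drops to a double bond. At the transition state the reacting atoms form a ring of six atoms. C5 ends up bearing the ring, the aldehyde group and the allene.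

How high should the climb be? The barrier was expected to be set mainly by the cyclic array and by the partial loss of the alkyne's pi bond. The forecaster reasoned that the aryl group on C5 should lower the barrier by delocalizing the charge and radical character developing there. The forecaster argued that the oxygen at the other end should support the same charge separation. The forecaster judged the remote bromine to have a small effect.

And the reaction energy? The forecaster reasoned that the new carbonyl double bond should pull the step downhill. The allene was expected to cost energy against the alkyne. The conjugation of the aryl ring through the double bond to the oxygen was expected to be lost as C5 becomes saturated. The forecaster concluded that these losses should eat into that gain. The step should still run downhill.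

Now I need an energy. Energies are given in electronic energy at ωB97M-V/def2-TZVP//B3LYP-D3(BJ)/def2-SVP in the gas phase, unless something else is named, and a barrier is counted from the reactant at its lowest located minimum.

For this step the calculation gives a 31.1 kcal/mol barrier in electronic energy above the reactant at its lowest located minimum at ωB97M-V/def2-TZVP//B3LYP-D3(BJ)/def2-SVP in the gas phase. The blind forecast of 29.0 kcal/mol for the barrier in electronic energy above the reactant at its lowest located minimum at ωB97M-V/def2-TZVP//B3LYP-D3(BJ)/def2-SVP in the gas phase was 2.1 kcal/mol too low.

I keep the geometries and change the method. Keeping the structures of the saddle point and of the minima on both sides as B3LYP-D3(BJ)/def2-SVP gave them, the barrier in electronic energy above the reactant at its lowest located minimum in the gas phase is 26.8 kcal/mol at B3LYP-D3(BJ)/def2-SVP, 24.1 kcal/mol at B3LYP-D3(BJ)/6-31G(d), 32.7 kcal/mol at M06-2X/def2-TZVP, 27.4 kcal/mol at PBE0-D3(BJ)/def2-TZVP and 31.1 kcal/mol at ωB97M-V/def2-TZVP.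

I check each shift against the geometry's own level. Going from B3LYP-D3(BJ)/def2-SVP to B3LYP-D3(BJ)/6-31G(d)//B3LYP-D3(BJ)/def2-SVP, in electronic energy in the gas phase, lowers the barrier, counted from the reactant at its lowest located minimum, by 2.7 kcal/mol. Next, going from B3LYP-D3(BJ)/def2-SVP to M06-2X/def2-TZVP//B3LYP-D3(BJ)/def2-SVP, in electronic energy in the gas phase, raises the barrier, counted from the reactant at its lowest located minimum, by 5.9 kcal/mol. I take the third shift the same way: going from B3LYP-D3(BJ)/def2-SVP to PBE0-D3(BJ)/def2-TZVP//B3LYP-D3(BJ)/def2-SVP, in electronic energy in the gas phase, moves the barrier, counted from the reactant at its lowest located minimum, by 0.6 kcal/mol, which counts as about the same.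

The surroundings come last, and I start with the first pair of shifts. Going from the gas phase to a conductor-like polarizable continuum model of acetonitrile at B3LYP-D3(BJ)/def2-SVP, in electronic energy, moves the barrier, counted from the reactant at its lowest located minimum, by 0.9 kcal/mol, which counts as about the same. Going from the gas phase to the SMD (solvation model based on density) continuum model of acetonitrile at B3LYP-D3(BJ)/def2-SVP, in electronic energy, raises the barrier, counted from the reactant at its lowest located minimum, by 1.1 kcal/mol.

Then I turn to the second pair. Going from the gas phase to a conductor-like polarizable continuum model of toluene at B3LYP-D3(BJ)/def2-SVP, in electronic energy, moves the barrier, counted from the reactant at its lowest located minimum, by 0.5 kcal/mol, which counts as about the same. Going from the gas phase to the SMD (solvation model based on density) continuum model of toluene at B3LYP-D3(BJ)/def2-SVP, in electronic energy, moves the barrier, counted from the reactant at its lowest located minimum, by 0.2 kcal/mol, which counts as about the same.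

Where does the step lead?

The path ends with a -20.6 kcal/mol reaction energy in electronic energy between the minima at the two ends of the path at ωB97M-V/def2-TZVP//B3LYP-D3(BJ)/def2-SVP in the gas phase.

I also note a -20.2 kcal/mol reaction energy in electronic energy between the minima at the two ends of the path at B3LYP-D3(BJ)/def2-SVP in the gas phase.

I count a -19.9 kcal/mol reaction energy in electronic energy between the separate, relaxed molecules of the two sides at ωB97M-V/def2-TZVP//B3LYP-D3(BJ)/def2-SVP in the gas phase.

The blind forecast of -12.0 kcal/mol for the reaction energy in electronic energy between the separate, relaxed molecules of the two sides at ωB97M-V/def2-TZVP//B3LYP-D3(BJ)/def2-SVP in the gas phase was 7.9 kcal/mol too high.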